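`O=[C:5]1[CH:8]=[C:6](c2ccccc2)[C@H:3]1C1OCCO1`

Look at the two drawings and only one spot differs. Both starting materials are four-membered rings holding a ketone and an alkene, and both carry a phenyl group on the alkene. Label the ring atoms: C5 is the carbonyl carbon, C8 is the alkene CH, C6 is the alkene carbon with the phenyl group, and C3 is the saturated carbon joined to both C5 and C6. In `O=[C:5]1[CH:8]=[C:6](c2ccccc2)[C@H:3]1C1OCCO1` C3 bears a 1,3-dioxolan-2-yl group, and in `O=C1C=C(c2ccccc2)[C@H]1Cl` it bears a chlorine atom.

The step opens the ring. C5-C3 breaks, C5-C8 rises to a double bond, C6-C3 rises to a double bond, and C8-C6 drops to a single bond. C5 ends up as the ketene carbon bound to oxygen. The group that was changed therefore sits directly on an atom that loses a bond.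

From the structures one would expect the difference to come from the electronics at C3. The forecaster reasoned that the lone pairs of chlorine would push electron density into the breaking bond and loosen it. It expected the acetal carbon of the other group to behave like a somewhat electron-poor alkyl group. The oxygens were thought to be too far from C3 to donate directly. The forecaster concluded that the chloro member would have the lower barrier, and it also guessed the size of the gap.

The level is ωB97M-V/def2-TZVP//B3LYP-D3(BJ)/def2-SVP in the gas phase and the energies are given in electronic energy, unless something else is named; a barrier is counted from the reactant at its lowest located minimum. On the order of the two barriers: the blind forecast that the chloro member would have the lower barrier holds: the barrier in electronic energy above the reactant at its lowest located minimum at ωB97M-V/def2-TZVP//B3LYP-D3(BJ)/def2-SVP in the gas phase for the 1,3-dioxolan-2-yl member, 28.6 kcal/mol, is higher than that for the chloro member, 26.3 kcal/mol. The blind forecast of 3.0 kcal/mol for the gap by which the chloro member would lie below the other, both barriers taken in electronic energy above the reactant at its lowest located minimum at ωB97M-V/def2-TZVP//B3LYP-D3(BJ)/def2-SVP in the gas phase, came out 0.7 kcal/mol too large, which counts as a hit. In the calculation, with chlorine in place of the 1,3-dioxolan-2-yl group on C3, the barrier in electronic energy above the reactant at its lowest located minimum at ωB97M-V/def2-TZVP//B3LYP-D3(BJ)/def2-SVP in the gas phase of the chloro member lies 2.3 kcal/mol below that of the 1,3-dioxolan-2-yl member.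

Now for the transition states themselves. By bond order is meant the Wiberg bond order in the IAO basis, at B3LYP-D3(BJ)/def2-SVP. The bond to ask about is the one that breaks at the changed carbon. How far has it gone in each member? In the optimised structures, the share of its change in bond order that C5-C3 has made at the transition state of the 1,3-dioxolan-2-yl member, 58%, and that at the transition state of the chloro member, 59%, are about the same. Where does each saddle point stand along its path? Here the transition state is central in both members.

And where does the step end, once the ring is open and the ketene is formed? For the two open products, the reaction energy in electronic energy between the separate, relaxed molecules of the two sides at ωB97M-V/def2-TZVP//B3LYP-D3(BJ)/def2-SVP in the gas phase for the 1,3-dioxolan-2-yl member, 2.4 kcal/mol, and that for the chloro member, 2.6 kcal/mol, are about the same.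

The geometries come from a method of their own, and there the barrier in electronic energy above the reactant at its lowest located minimum at B3LYP-D3(BJ)/def2-SVP in the gas phase for the chloro member, 23.4 kcal/mol, is lower than that for the 1,3-dioxolan-2-yl member, 26.6 kcal/mol.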